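`[H]/[N:5]=[CH:9]/CC(=C)[CH:8]([NH2:1])[CH2:2]C>>[H]/[N:1]=[CH:8]/C(=C)C[CH:9]([NH2:5])[CH2:2]C`

As drawn, the starting chain carries an aldimine at one end, a methylidene group in the middle and a primary amine on the carbon that also bears the ethyl group. In the product the ethyl group and one amine hydrogen sit at the former imine end. C9-C2 forms and N5-H1 forms, while C2-C8 breaks and N1-H1 breaks. The reacting atoms form a ring of six atoms at the transition state.

Reactant end of the path, transition state, product end: in that order, the named atoms' IAO charges, at B3LYP-D3(BJ)/def2-SVP, in e: C2 -0.24, -0.39, -0.24; C8 0.01, 0.07, 0.05; N1 -0.56, -0.40, -0.42; H1 0.24, 0.26, 0.24; N5 -0.43, -0.51, -0.57; C9 0.07, 0.05, 0.03. C2 is the methylene carbon of the migrating ethyl group, and C2 is more negative at the transition state than at either end of the path: by 0.15 e than at the reactant end, by 0.15 e than at the product end. N1 is the amine nitrogen of the starting chain, the imine nitrogen of the product, and among the named atoms N1 has become more positive by 0.16 e on the way to the transition state, more than any other.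

The Wiberg bond orders (IAO basis, at B3LYP-D3(BJ)/def2-SVP) of the bonds that change, again at the reactant end of the path, the transition state and the product end: C9-C2 0.00, 0.38, 0.99; N5-H1 0.03, 0.28, 0.87; C2-C8 0.97, 0.21, 0.00; N1-H1 0.90, 0.62, 0.06; C8-N1 1.02, 1.51, 1.90; C9-N5 1.97, 1.56, 1.03. C2-C8 ties the ethyl group to the amine-bearing carbon, N5-H1 is the new bond from the imine nitrogen to hydrogen, and at the transition state C2-C8, which breaks, has gone through 78% of its change in bond order, the most among the bonds that form or break, and N5-H1, which forms, through 31%, the least. Over the bonds that form or break (C9-C2, N5-H1, C2-C8 and N1-H1), and not over those that only change their order, the synchronicity at the transition state comes to 0.76; at 1 all of them would have gone through the same share of their change in bond order. Reactant end of the path, transition state, product end: in that order, the sum of the Wiberg orders of the changing bonds that end at one atom: C2 (C9-C2 and C2-C8): 0.97, 0.59, 0.99, the transition state's the lowest of the three; N1 (N1-H1 and C8-N1): 1.92, 2.13, 1.96, the transition state's the highest of the three. Of every 100 named atoms, in the steps computed for this set as this one was, that have two or more changing bonds and are more negative at the transition state than at either end of the path, the sum of these bonds' orders is lowest at the transition state, by 0.10 or more against both ends, in 95, neither lowest nor highest by that much in 5, and highest in 0; C2 is one of the 95 with the lowest sum at the transition state. For this transfer of an ethyl group between the two nitrogen-bearing carbons and of a hydrogen between the nitrogens the calculation gives a 77.0 kcal/mol barrier in electronic energy above the minimum at the reactant end of the path at ωB97M-V/def2-TZVP//B3LYP-D3(BJ)/def2-SVP in the gas phase.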